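In `c1ccc([C:3]#[N+:8][N-:2][C:7](c2ccoc2)=[O:4])cc1>>c1ccc(-[c:3]2[o:4][c:7](-c3ccoc3)[n:2][n:8]2)cc1`, the bond to be made is C3-O4, and the drawing has no bond to be broken outright.

As drawn, from left to right, this step is a ring closure of an N-acyl nitrile imine to a 1,3,4-oxadiazole.

The reactant is an open chain of five atoms with a ring at each end. C3 carries a phenyl group and a triple bond to N8, which bears the positive formal charge. N8 is bonded to N2, which bears the negative formal charge, and N2 is bonded to the carbonyl carbon C7. C7 holds O4 in a double bond and also carries a furan ring, attached through a beta carbon of that ring. The new bond joins O4 to C3, the carbon at the other end of the chain. As C3-O4 forms, C3-N8 drops to a double bond, C7-O4 drops to a single bond and N2-C7 rises to a double bond. The product has a five-membered ring of two carbons, two nitrogens and one oxygen, and it bears no formal charge. Reactant and product are isomers: one molecule gives one molecule, with no atom gained or lost. The phenyl and furan rings are the only groups on the reacting atoms; N2, N8 and O4 carry no substituent.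

Each barrier stands above the reactant at its lowest located minimum; the structures are the gas-phase ones throughout, and a solvent model is laid on them in single-point calculations; all barriers rest on electronic energies from B3LYP-D3(BJ)/def2-SVP. This step's barrier is 6.5 kcal/mol in the gas phase and 7.4 kcal/mol in a conductor-like polarizable continuum model of toluene: the change of medium shifts the barrier by +0.9 kcal/mol. In the class as counted, 134 steps, eight of ten shifts lie from +0.3 kcal/mol to +1.0 kcal/mol, around a median of +0.8 kcal/mol; this step is one of the counted; it lies within that span. When a further step of the class is taken up, the barrier in the conductor-like model of toluene is estimated as the one in the gas phase plus 0.8 kcal/mol; that estimate has a margin of 0.5 kcal/mol (so far does the span reach from its median); the margin speaks of the shift alone and leaves open whether the continuum model is right; the margin of this class is larger than half of its median shift (0.5 kcal/mol against 0.8 kcal/mol): in eight of ten counted steps the barrier shifts the same way, by +0.3 kcal/mol at one end and +1.0 kcal/mol at the other. Carried out on this step, the rule gives 6.5 kcal/mol plus 0.8 kcal/mol, that is 7.3 kcal/mol, and the calculation in the conductor-like model of toluene has 7.4 kcal/mol, so that 0.1 kcal/mol lies between the two, inside the margin; the barrier in the gas phase, left as it is, lies 0.9 kcal/mol from the value computed in the conductor-like model of toluene.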